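How far along its path does the saddle point of this step lie, and where does that stand among steps of its kind: `CO[CH2:8][CH2:6][Se@@:9](C)=[O:4]>>CO[CH:8]=[CH2:6].C[Se:9][OH:4]`?

Three bonds have to be made or broken. H8-O4 forms, H8-C8 breaks and C6-Se9 breaks, and in the same step C8-C6 rises to a double bond and Se9-O4 drops to a single bond.

The step drawn here, read from left to right, is a selenoxide syn elimination.

Let us go through the structures slowly, atom by atom. On the left stands one molecule. Its selenium, Se9, carries three groups as drawn: a methyl group, the oxygen O4 and a two-carbon chain that starts at C6. Se9 is drawn as a stereocentre. C6 is a methylene carbon, joined to Se9 and to C8, and its two hydrogens carry no labels. C8 carries a methoxy group, the hydrogen that we call H8 and one further hydrogen.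

Now read along the reacting atoms: O4 is joined to Se9, Se9 to C6, C6 to C8 and C8 to H8. These five named atoms make one chain in the reactant, and H8 at one end of that chain is the atom that passes to O4 at the other end. Next to this chain stand two groups that carry no labels: the methoxy group on C8 and the methyl group on Se9. Both stay where they are.

On the right stand two molecules. One is methyl vinyl ether, `[CH2:6]=[CH:8]OC`. In it C8 still carries the methoxy group and its unnamed hydrogen, and C6 is a methylene end joined to C8 by the double bond. The other is `C[Se:9][OH:4]`. In it Se9 keeps its methyl group and O4, and O4 now bears the former H8, which makes a hydroxyl group on selenium. The two-carbon chain has left Se9, and the selenium of this product is drawn with two groups. Every atom of the reactant is found again in these two products.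

Energies are electronic, at B3LYP-D3(BJ)/def2-SVP in the gas phase, counted from the minimum at the reactant end of the path; how far a bond has come means the share made of its change in Wiberg bond order between the path's two ends.

20.6 kcal/mol is the barrier, -9.0 kcal/mol the reaction energy.

At the saddle point H8-O4 measures 1.30 Å (bond order 0.39), H8-C8 measures 1.32 Å (bond order 0.49) and C6-Se9 measures 2.49 Å (bond order 0.45).

At the saddle point the three forming and breaking bonds have come 47% of their way on the mean; its class, 35 steps computed alike, has a median of 46%, with eight of ten from 44% to 48%: this step lies at the upper edge of that span, within a point of its end.

Halved at the median of their reaction energies, -6.7 kcal/mol, these steps show a median of 46% at the saddle points of the more downhill half and of 47% in the other half: within a point of each other: in this class the two halves do not part; this step is of the more downhill half.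

Beside two other classes computed alike, from the most downhill on, each with its median reaction energy and the median of how far the bonds have come at its saddle points: a 1,3-dipolar cycloaddition of an azomethine ylide to an alkyne, 123 steps: -67.2 kcal/mol, 21%; this step's class, 35 steps: -6.7 kcal/mol, 46%; a loss of carbon dioxide from a 1,3,4-oxathiazol-2-one to a nitrile sulfide, 144 steps: +8.4 kcal/mol, 62%.

A next step of this step's class has 2 points to allow for around the class's median: eight of ten or more of its steps keep within that. This step's barrier is better taken from ωB97M-V/def2-TZVP, which on the same geometries gives 28.3 kcal/mol. At ωB97M-V/def2-TZVP the median reaction energy for the loss of carbon dioxide from a 1,3,4-oxathiazol-2-one to a nitrile sulfide would be about +17 kcal/mol in place of +8.4 kcal/mol.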